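`CC(=O)C[CH2:6][c:5]1[n:1][o:7][c:2](=O)[o:9]1>>CC(=O)C[CH2:6][N:1]=[C:5]=[O:9].O=[C:2]=[O:7]`

`CC(C)CC[CH2:6][c:5]1[n:1][o:7][c:2](=O)[o:9]1>>CC(C)CC[CH2:6][N:1]=[C:5]=[O:9].O=[C:2]=[O:7]`

The two reactions drawn here belong to one class: read from left to right, each is a loss of carbon dioxide from a dioxazolone to an isocyanate (the Lossen type).

Start with what stays the same. In both the acetyl member and the isobutyl member, the starting molecule is a five-membered dioxazolone ring with a side chain on it, and that ring is the part that comes apart. Walk around it and you meet C5, N1, O7, C2 and O9, then C5 again. C2 carries a carbonyl oxygen outside the ring, and C5 carries the side chain through its methylene carbon C6. The bond changes are the same in both reactions. N1-O7, C2-O9 and C6-C5 break, and C6-N1 forms, so the side chain is attached through nitrogen in the product. C5-O9 rises to a double bond, and so does O7-C2. Two molecules come out of each reaction: carbon dioxide, built from C2, O7 and the carbonyl oxygen, and an isocyanate, with N1, C5 and O9 in a row on the side chain. The side chain is where the two members differ. C6 is joined to one unlabelled methylene carbon, and that carbon carries the changed group: an acetyl group in the acetyl member, an isobutyl group in the isobutyl member. The group is attached to no reacting atom; that one methylene carbon stands between it and C6.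

Both levels are asked on one set of geometries, optimised at B3LYP-D3(BJ)/def2-SVP; no lower barrier is named where the two lie within 1.0 kcal/mol; for either member a barrier is the height above the reactant at its lowest located minimum; electronic energy and the gas phase hold for every barrier here.

The acetyl member's barrier stands at 39.7 kcal/mol and the isobutyl member's at 38.3 kcal/mol at B3LYP-D3(BJ)/def2-SVP; between the two lies a gap of 1.4 kcal/mol, the isobutyl member being the lower.

For the acetyl member the barrier at B3LYP-D3(BJ)/def2-TZVP is 35.7 kcal/mol, for the isobutyl member it is 35.0 kcal/mol: 0.7 kcal/mol apart, and so too close to call.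

The barriers move by -4.0 kcal/mol for the acetyl member and by -3.3 kcal/mol for the isobutyl member between B3LYP-D3(BJ)/def2-SVP and B3LYP-D3(BJ)/def2-TZVP; the isobutyl member's barrier less the acetyl member's makes a gap of -1.4 kcal/mol before the change and of -0.7 kcal/mol after, a move of 0.7 kcal/mol.

For the 269 pairs counted in this class, which 190 reactions make up, a single barrier moves by a median of 4.1 kcal/mol, the gap of a pair by a median of 0.1 kcal/mol, signs left aside; eight of ten gaps keep within 0.3 kcal/mol; counted over the 63 pairs whose gap is called at B3LYP-D3(BJ)/def2-SVP: the same order at B3LYP-D3(BJ)/def2-TZVP in 49, the other order in none, too close to call in 14; this pair is one of those counted.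

Turning to a further pair of the class, the gap at B3LYP-D3(BJ)/def2-SVP carries over to B3LYP-D3(BJ)/def2-TZVP as it is, within 0.3 kcal/mol in eight cases of ten; against a gap's 0.1 kcal/mol, a barrier's own median move is 4.1 kcal/mol: twice as much or more; how true either level is lies outside these numbers.

The gap of this pair moves by 0.7 kcal/mol, which lies beyond the 0.3 kcal/mol of eight in ten; the pair's order, called at B3LYP-D3(BJ)/def2-SVP, comes too close to call at B3LYP-D3(BJ)/def2-TZVP.

How often such an estimate holds was counted on some computed cases of the class; for further cases it may hold less often.

The barriers are better taken from ωB97M-V/def2-TZVP, which on the same geometries gives 43.0 kcal/mol for the acetyl member and 42.0 kcal/mol for the isobutyl member.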